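Pair to keep on file: `C/[N:2]=[CH:6]/[CH:4]=[C:5](/C)[O:9][C:1](C)=O>>C[N:2](/[CH:6]=[CH:4]\[C:5](C)=[O:9])[C:1](C)=O` and `C/[N:2]=[C:6](c1ccoc1)/[CH:4]=[C:5](/C)[O:9][C:1](C)=O>>C[N:2](/[C:6](c1ccoc1)=[CH:4]\[C:5](C)=[O:9])[C:1](C)=O`.

The pair shown is made of two reactions of a single class: from left to right as drawn, a 1,5-shift of an acyl group from oxygen to nitrogen each time.

One change between the two: C6 carries a hydrogen in the hydrogen member and a 3-furyl group in the 3-furyl member. Everything else I note here goes for both members. Left-hand side: an open chain with a methyl group on N2. N2 is double-bonded to C6, C6 is singly bonded to C4, and C4 is double-bonded to C5. C5 bears a methyl group and O9, and O9 bears an acetyl group through C1. Right-hand side: again an open chain, but now the acetyl group stands on N2, which makes that end an amide, and the other end is a methyl ketone, with C5 as its carbonyl carbon and O9 as its oxygen. Bonds as drawn: N2-C1 forms and O9-C1 breaks. C6-C4 rises to a double bond, and so does C5-O9. N2-C6 drops to a single bond, and so does C4-C5. Where the changed group sits: on C6, on both sides of each arrow, attached through a ring carbon. So it stands on an atom whose own bonds change, and that atom is next to N2, one end of the new bond.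

The structures of reactants and products were optimised once, at B3LYP-D3(BJ)/def2-SVP, and their harmonic frequencies come from that level too; only the kind of energy changes; level and medium stay B3LYP-D3(BJ)/def2-SVP and the gas phase; lower means more negative or less positive, and a lower member is named only where the two differ by more than 1.0 kcal/mol; for both members the reaction energy is taken between the reactant and the product, each at its lowest located minimum, right-hand side less left-hand side; a molecule's zero-point-corrected energy takes in, beside the electronic energy, the energy that its harmonic vibrations keep at absolute zero.

The hydrogen member has a reaction energy of -9.5 kcal/mol in electronic energy, the 3-furyl member one of -12.8 kcal/mol; the two differ by 3.3 kcal/mol, with the 3-furyl member the lower.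

The hydrogen member's reaction energy in the zero-point-corrected energy amounts to -8.7 kcal/mol, the 3-furyl member's to -12.5 kcal/mol: the 3-furyl member is lower in reaction energy by 3.8 kcal/mol.

Subtracting the hydrogen member's reaction energy from the 3-furyl member's gives the energy of a formal exchange: the 3-furyl member's reaction forwards, the hydrogen member's backwards.

The hydrogen member's reaction energy shifts by +0.8 kcal/mol between electronic energy and the zero-point-corrected energy; the 3-furyl member's shifts by +0.3 kcal/mol; the difference reads -3.3 kcal/mol in electronic energy and -3.8 kcal/mol in the zero-point-corrected energy and so changes by 0.5 kcal/mol.

For this class the count runs over 168 pairs, which draw on 147 reactions: a pair's difference changes by a median of 0.2 kcal/mol, against 0.8 kcal/mol for a reaction energy alone, both as sizes; in eight pairs out of ten the change is 0.4 kcal/mol or less; 107 pairs can be ranked in electronic energy, and in the zero-point-corrected energy the ranking is unchanged in 103, reversed in none and lost, as too close, in 4; this pair was itself counted.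

In the case of one more pair from this class, take the difference as it stands in electronic energy and use that value in the zero-point-corrected energy: eight pairs out of ten stay within 0.4 kcal/mol; of the 107 ranked pairs the ranking survives in 103; the 0.2 kcal/mol of a difference compares with 0.8 kcal/mol for a reaction energy on its own: at least double; agreement between the two settings is counted; the accuracy of the harmonic treatment is a separate matter.

Carried over unchanged, this pair's difference would be off by 0.5 kcal/mol, outside the 0.4 kcal/mol allowed; and the 3-furyl member keeps the lower reaction energy from electronic energy to the zero-point-corrected energy.

How often such an estimate holds was counted on some computed cases of the class; for further cases it may hold less often.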